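The reactant `COC(=O)[C:7]1=[C:6](c2ccccc2OC)[O:8][C:4](=[O:1])[C:3]1=[O:2]` contains a five-membered ring. C3 and C4 stand next to each other in that ring, and each carries a carbonyl oxygen, O2 on C3 and O1 on C4. C4 is also bonded to the ring oxygen O8, and O8 to C6. C6 bears an ortho-methoxyphenyl group and C7 bears a methyl ester group. A double bond joins C6 to C7, and C7 is bonded to C3.

The step as drawn is `COC(=O)[C:7]1=[C:6](c2ccccc2OC)[O:8][C:4](=[O:1])[C:3]1=[O:2]>>COC(=O)[C:7]([C:6](c1ccccc1OC)=[O:8])=[C:3]=[O:2].[C-:4]#[O+:1]`. As drawn, from left to right, this step is a loss of carbon monoxide from a furan-2,3-dione to an alpha-oxoketene. Two bonds break, O8-C4 and C4-C3, and C4 leaves with O1. In the remaining chain, C3-C7 rises to a double bond, O8-C6 rises to a double bond, and C7-C6 drops to a single bond; in the departing carbon monoxide, C4-O1 rises to a triple bond.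

From the structures alone, the forecaster expected the ester and the new aryl ketone to stabilise the ketene by conjugation. It thought that opening the ring would relieve an unfavourable alignment of dipoles at the two adjacent carbonyls. The forecaster reasoned, mistakenly, that two strong single bonds would be exchanged for only one additional pi bond, whereas in the drawing the remaining chain and the carbon monoxide each gain one. It concluded that the step should be a little uphill in electronic energy. The forecaster pictured both bonds breaking in one asynchronous event. It expected a barrier that would let this loss go on warming but not at room temperature.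

For the energies from here on, the level is ωB97M-V/def2-TZVP//B3LYP-D3(BJ)/def2-SVP in the gas phase and the energies are given in electronic energy, unless something else is named; a barrier is counted from the reactant at its lowest located minimum. For the saddle point of this step, the calculation arrives at a barrier in electronic energy above the reactant at its lowest located minimum at ωB97M-V/def2-TZVP//B3LYP-D3(BJ)/def2-SVP in the gas phase that comes to 28.3 kcal/mol. The blind forecast of 30.0 kcal/mol for the barrier in electronic energy above the reactant at its lowest located minimum at ωB97M-V/def2-TZVP//B3LYP-D3(BJ)/def2-SVP in the gas phase came out 1.7 kcal/mol too high, which counts as a hit.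

The path also offers a starting point of its own. From there the count yields a barrier in electronic energy above the minimum at the reactant end of the path at ωB97M-V/def2-TZVP//B3LYP-D3(BJ)/def2-SVP in the gas phase that comes to 28.3 kcal/mol.

The same structures can be taken to other levels. Keeping the structures of the saddle point and of the minima on both sides as B3LYP-D3(BJ)/def2-SVP gave them, the barrier in electronic energy above the reactant at its lowest located minimum in the gas phase is 29.7 kcal/mol at B3LYP-D3(BJ)/def2-SVP, 26.4 kcal/mol at B3LYP-D3(BJ)/def2-TZVP, 29.4 kcal/mol at M06-2X/def2-TZVP and 28.3 kcal/mol at ωB97M-V/def2-TZVP. Two shifts come from this comparison. Set against B3LYP-D3(BJ)/def2-SVP, B3LYP-D3(BJ)/def2-TZVP//B3LYP-D3(BJ)/def2-SVP lowers the barrier, counted from the reactant at its lowest located minimum, by 3.3 kcal/mol, both in electronic energy in the gas phase. Set against B3LYP-D3(BJ)/def2-SVP, M06-2X/def2-TZVP//B3LYP-D3(BJ)/def2-SVP moves the barrier, counted from the reactant at its lowest located minimum, by 0.3 kcal/mol, which counts as about the same, both in electronic energy in the gas phase.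

The path ends with a 9.9 kcal/mol reaction energy in electronic energy between the minima at the two ends of the path at ωB97M-V/def2-TZVP//B3LYP-D3(BJ)/def2-SVP in the gas phase. It also carries a 17.1 kcal/mol reaction energy in electronic energy between the minima at the two ends of the path at B3LYP-D3(BJ)/def2-SVP in the gas phase. The step comes with a 12.5 kcal/mol reaction energy in electronic energy between the separate, relaxed molecules of the two sides at ωB97M-V/def2-TZVP//B3LYP-D3(BJ)/def2-SVP in the gas phase. The blind forecast of 4.0 kcal/mol for the reaction energy in electronic energy between the separate, relaxed molecules of the two sides at ωB97M-V/def2-TZVP//B3LYP-D3(BJ)/def2-SVP in the gas phase came out 8.5 kcal/mol too low.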